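`CC(C)(C)[C-:6]([CH:5]=[CH2:1])[N+:9](C)=[CH2:4]`

A tert-butyl group sits on C6, the carbon with the formal negative charge, and the same carbon carries a vinyl group made up of C5, with one hydrogen, and C1, a methylene end. Next to C6 stands N9, with the formal positive charge; it carries a methyl group and a double bond to C4, a second methylene end. The step as drawn is `CC(C)(C)[C-:6]([CH:5]=[CH2:1])[N+:9](C)=[CH2:4]>>CC(C)(C)[C:6]1=[CH:5][CH2:1][CH2:4][N:9]1C`. The step drawn here, read from left to right, is a 1,5-electrocyclisation of a C-vinyl azomethine ylide.

The reactant is an open chain, with its two opposite formal charges on the neighbouring atoms C6 and N9. The product is a neutral five-membered ring made up of N9, C6, C5, C1 and C4. The new bond on the product side is C4-C1, and it joins the two methylene ends. C6-C5 rises to a double bond, which lies inside the ring and next to the nitrogen. C5-C1 drops to a single bond. N9-C4 drops to a single bond as well, which leaves N9 an uncharged amine nitrogen bonded to three carbons. No pair of atoms bonded in the reactant comes apart in the product.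

Electronic energies in the gas phase are used throughout; reaction energies are differences between the reactant and the product, each at its lowest located minimum; both levels are run on one set of geometries, from B3LYP-D3(BJ)/def2-SVP. From B3LYP-D3(BJ)/def2-SVP to ωB97M-V/def2-TZVP this step's reaction energy goes from -46.7 kcal/mol to -54.3 kcal/mol; the shift is -7.6 kcal/mol. Among the 124 steps counted for this class, the median shift is -6.4 kcal/mol, with eight of ten between -8.1 kcal/mol and -3.9 kcal/mol; this step, one of those counted, lies inside that span. Given a further step of the class, take 6.4 kcal/mol off the value at B3LYP-D3(BJ)/def2-SVP, and the result estimates that step's reaction energy at ωB97M-V/def2-TZVP, allowing 2.5 kcal/mol, that span's farthest reach from its median; that margin is on the change of level alone. On this step: -46.7 kcal/mol less 6.4 kcal/mol gives -53.1 kcal/mol, where ωB97M-V/def2-TZVP gives -54.3 kcal/mol, 1.2 kcal/mol away, inside the margin.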